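`CC[N+:7](=[CH2:3])[O-:9].c1coc(C[C:6]#[CH:4])n1>>CC[N:7]1[CH2:3][CH:4]=[C:6](Cc2ncco2)[O:9]1`

`CC[N+:7](=[CH2:3])[O-:9].COC(=O)OC[C:6]#[CH:4]>>CC[N:7]1[CH2:3][CH:4]=[C:6](COC(=O)OC)[O:9]1`

The two reactions drawn here belong to one class: read from left to right, each is a 1,3-dipolar cycloaddition of a nitrone to an alkyne.

The single change between the two structures lies in one group on the alkyne: the oxazol-2-yl member carries an oxazol-2-yl ring where the methoxycarbonyloxy member carries a methoxycarbonyloxy group. The ring is attached through its carbon between the ring oxygen and the ring nitrogen, and the methoxycarbonyloxy group through its single-bonded oxygen. The nitrone is the same molecule in both members: N7 bears a positive formal charge and an ethyl group, is double-bonded to the methylene carbon C3, and is single-bonded to O9, which bears a negative formal charge. Each alkyne is terminal, with a hydrogen on C4 and a triple bond from C4 to C6. In both members two bonds form, C3-C4 and O9-C6, and no bond is drawn as breaking. C3-N7 drops to a single bond, and C4-C6 drops to a double bond. The changed group stands on no reacting atom: it sits on the methylene carbon attached to C6, the atom that gains the bond to O9. Each product is a neutral five-membered ring of N7, C3, C4, C6 and O9, with the ethyl group on N7 and the methylene carbon and its group on C6.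

No structure is optimised anew in the solvent model: the geometries are the gas-phase ones; a gap is called only where it is larger than 1.0 kcal/mol; every barrier below is an electronic energy at B3LYP-D3(BJ)/def2-SVP; both members' barriers are counted from the separated molecules.

The oxazol-2-yl member comes to a barrier of 5.3 kcal/mol in the gas phase, the methoxycarbonyloxy member to one of 4.0 kcal/mol; the gap is 1.3 kcal/mol, and the lower barrier is the methoxycarbonyloxy member's.

The barriers in a conductor-like polarizable continuum model of toluene are 7.7 kcal/mol for the oxazol-2-yl member and 6.3 kcal/mol for the methoxycarbonyloxy member; the gap is 1.4 kcal/mol, and the lower barrier is the methoxycarbonyloxy member's.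

Between the gas phase and the conductor-like model of toluene the two barriers move by +2.4 kcal/mol (the oxazol-2-yl member) and +2.3 kcal/mol (the methoxycarbonyloxy member); taken as the methoxycarbonyloxy member's barrier less the oxazol-2-yl member's, the gap is -1.3 kcal/mol in the gas phase and -1.4 kcal/mol in the conductor-like model of toluene, a move of 0.1 kcal/mol.

Taking the counted pairs of the class together, 334 pairs of 339 reactions, a gap moves by 0.2 kcal/mol in the median where a barrier moves by 2.2 kcal/mol (sizes alone), and by 0.5 kcal/mol or less in eight pairs of ten; the order that is called in the gas phase, in 224 pairs, stands in the conductor-like model of toluene in 210, is turned round in none and is too close to call in 14; this pair is among those counted.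

Where a further pair of the class comes in, take the gap in the gas phase as the estimate of the gap in the conductor-like model of toluene, usually to within 0.5 kcal/mol; a barrier by itself moves by 2.2 kcal/mol in the median, at least twice as far as a gap (0.2 kcal/mol); these numbers are on the change of medium alone, not on how true the continuum model is.

This pair's gap moves by 0.1 kcal/mol, within the allowance of 0.5 kcal/mol; the order of the two holds, with the methoxycarbonyloxy member the lower in the gas phase as in the conductor-like model of toluene.

How often such an estimate holds was counted on some computed cases of the class; for further cases it may hold less often.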